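I start with the drawings. Here is the ethyl member: `CC/[CH:5]=[N+:9](\C)[CH2-:2].CC[C:3]#[C:7]C>>CC[C@@H:5]1[N:9](C)[CH2:2][C:3](CC)=[C:7]1C`. Here is the acetyl member: `C/[N+:9]([CH2-:2])=[CH:5]\[C:6](C)=O.CC[C:3]#[C:7]C>>CC[C:3]1=[C:7](C)[C@@H:5]([C:6](C)=O)[N:9](C)[CH2:2]1`. The alkyne is the same in both. C3 carries an ethyl group and C7 a methyl group. In the other partner, N9 carries a methyl group and stands between C2 and C5. N9 bears a formal plus charge and C2 a formal minus charge. C2 is a bare methylene end. C5 is double-bonded to N9 and holds one hydrogen and the group that varies. That settles the place of the change: it sits directly on C5, an atom that gains a bond. Two bonds must form, C5-C7 and C2-C3, so a five-membered ring closes.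

What would one expect from this? The forecaster reasoned that the ethyl group would neither conjugate nor withdraw at C5, so the filled frontier orbital would stay high. It expected the acetyl group to conjugate with the nitrogen partner and draw negative charge onto oxygen. That delocalization should stabilize the separated molecule and lower its filled frontier orbital. The forecaster argued that forming C5-C7 would then need extra energy to localize electrons at C5. It reasoned that the alkyne would offer no low-lying empty orbital to make up for that. The forecaster expected the acetyl member to have the higher barrier and the ethyl member the lower one. It also guessed a definite size for the gap.

Energies are given in electronic energy at ωB97M-V/def2-TZVP//B3LYP-D3(BJ)/def2-SVP in the gas phase and a barrier is counted from the separated molecules, unless something else is named. Now the direction. The blind forecast that the ethyl member would have the lower barrier holds: the barrier in electronic energy above the separated molecules at ωB97M-V/def2-TZVP//B3LYP-D3(BJ)/def2-SVP in the gas phase for the ethyl member, 0.8 kcal/mol, is lower than that for the acetyl member, 7.5 kcal/mol. The blind forecast of 4.0 kcal/mol for the gap by which the ethyl member would lie below the other, both barriers taken in electronic energy above the separated molecules at ωB97M-V/def2-TZVP//B3LYP-D3(BJ)/def2-SVP in the gas phase, came out 2.7 kcal/mol too small. I write down the effect of the group on C5 as the calculation has it: the barrier in electronic energy above the separated molecules at ωB97M-V/def2-TZVP//B3LYP-D3(BJ)/def2-SVP in the gas phase of the ethyl member lies 6.7 kcal/mol below that of the acetyl member. I check the two barriers once more. The barrier in electronic energy above the separated molecules at B3LYP-D3(BJ)/def2-SVP in the gas phase for the ethyl member, -1.4 kcal/mol, is lower than that for the acetyl member, 4.1 kcal/mol.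

Now I go to the transition states. By bond order is meant the Wiberg bond order in the IAO basis, at B3LYP-D3(BJ)/def2-SVP. The transition state is early in both members. The varied group stands on C5. The bond to ask about next is C5-C7. The share of its change in bond order that C5-C7 has made at the transition state of the acetyl member, 20%, and that at the transition state of the ethyl member, 17%, are about the same. Then I turn to C2-C3, the bond on the methylene end. The share of its change in bond order that C2-C3 has made at the transition state of the ethyl member, 19%, is smaller than that at the transition state of the acetyl member, 30%. I take the two forming bonds as a pair: the mean share of their change in bond order that the two forming bonds have made at the transition state of the acetyl member, 25%, is larger than that at the transition state of the ethyl member, 18%. How evenly do they change? The synchronicity at the transition state of the acetyl member, 0.80, is smaller than that at the transition state of the ethyl member, 0.95. Within the ethyl member, at the transition state of the ethyl member, C2-C3 and C5-C7 are about equally far along.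

Where does the step end? The reaction energy in electronic energy between the separate, relaxed molecules of the two sides at ωB97M-V/def2-TZVP//B3LYP-D3(BJ)/def2-SVP in the gas phase for the acetyl member, -73.7 kcal/mol, is higher than that for the ethyl member, -90.7 kcal/mol.

Does the share of change in C2-C3 go along with the barrier in this pair?

In this pair the lower barrier in electronic energy above the separated molecules at ωB97M-V/def2-TZVP//B3LYP-D3(BJ)/def2-SVP in the gas phase goes with the smaller share of its change in bond order that C2-C3 has made at the transition state.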